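In `COC(OC)c1cc[c:4]([O:9][C:8](C)=[S:5])cc1>>COC(OC)c1cc[c:4]([S:5][C:8](C)=[O:9])cc1`, the ring carbon C4 carries O9, O9 is joined to C8, and C8 bears a methyl group and a double bond to S5. The step drawn here, read from left to right, is a 1,3 shift of an aryl group from oxygen to sulfur in O-aryl thiono compounds. The reactant is a thiono ester of a phenol, and its acyl part is a thioacetyl group. Both ring carbons next to C4 carry hydrogen, and the ring position opposite C4 carries a carbon with two methoxy groups and one hydrogen, a dimethyl acetal. Both structures are neutral, with no formal charge on any atom. The group that shifts is the whole substituted ring, attached through C4 alone. In the reactant, S5 has C8 as its single neighbour, O9 has two neighbours, C4 and C8, and three bonds separate C4 from S5 along the chain. At C4, the new bond C4-S5 forms and C4-O9 breaks. Within the chain, O9-C8 rises to a double bond and C8-S5 drops to a single bond. The product is a thioester of a thiophenol: S5 links the ring to C8, and O9 is now a carbonyl oxygen on C8. Counted from the reactant at its lowest located minimum: electronic energies, gas phase, geometries from B3LYP-D3(BJ)/def2-SVP throughout. +2.0 kcal/mol: by so much this step's barrier moves from B3LYP-D3(BJ)/def2-SVP, 41.9 kcal/mol, to ωB97M-V/def2-TZVP, 43.9 kcal/mol. The class's own record, 253 steps computed alike: a median move of +1.6 kcal/mol, eight of ten from +1.0 kcal/mol to +2.2 kcal/mol: this step lies inside that span. On a next step computed alike the B3LYP-D3(BJ)/def2-SVP barrier and the class's median together estimate the barrier that ωB97M-V/def2-TZVP would give, allowance 0.6 kcal/mol: in the class itself that held for eight of ten or more of the steps. With no median added, this step's two barriers, 41.9 kcal/mol and 43.9 kcal/mol, are 2.0 kcal/mol apart; the class's median added gives a sum of 43.5 kcal/mol, 0.4 kcal/mol away: within the allowance. This step is itself among the 253 steps counted.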